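To the forecaster, the open chain was the thing to look at first: `N#Cc1ccc(/[N:3]=[CH:2]/[CH:6]=[N+:8]=[N-:4])cc1>>N#Cc1ccc(-[n:3]2[cH:2][cH:6][n:8][n:4]2)cc1`. The step drawn here, read from left to right, is a ring closure of an alpha-diazoimine to a 1,2,3-triazole.

The drawn structures can be read directly. In the starting structure N3 carries the cyanophenyl group and is doubly bonded to C2. C2 is joined to C6, and C6 carries the diazo group, with N8 in the middle and N4 at its end. In the product N3 and N4 are bonded to each other, and N3-N4 is the new bond. The product is a ring of five atoms with the cyanophenyl group on a ring nitrogen.

The forecaster pictured the lone pair on N3 being delivered to N4. It reasoned that the electrons of the chain would reorganise into the ring in the same motion. It argued that the conjugated chain would already hold the reacting atoms in place. It expected the cyanophenyl group on N3 to blunt the donating power of that lone pair. The forecaster judged that this effect should raise the barrier a little. It reasoned that the effect would stay limited in the twisted arrangement needed for closure. It thought that forming the ring should make the step strongly downhill. It concluded that such a step between a soft nucleophile and a soft electrophile should pass through an early transition state with a long forming bond.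

The calculation can now be taken point by point. Energies are given in electronic energy at ωB97M-V/def2-TZVP//B3LYP-D3(BJ)/def2-SVP in the gas phase, unless something else is named, and a barrier is counted from the minimum at the reactant end of the path. The path runs in one stage, and its saddle point carries a single imaginary frequency of 161i cm-1. For the climb to that saddle point, the calculation gives a 10.0 kcal/mol barrier in electronic energy above the minimum at the reactant end of the path at ωB97M-V/def2-TZVP//B3LYP-D3(BJ)/def2-SVP in the gas phase. The blind forecast of 11.0 kcal/mol for the barrier in electronic energy above the minimum at the reactant end of the path at ωB97M-V/def2-TZVP//B3LYP-D3(BJ)/def2-SVP in the gas phase lies 1.0 kcal/mol over the calculated value and counts as a hit. The energy balance of the whole step comes to a -20.9 kcal/mol reaction energy in electronic energy between the minima at the two ends of the path at ωB97M-V/def2-TZVP//B3LYP-D3(BJ)/def2-SVP in the gas phase.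

The geometry of the new bond comes next. The optimised saddle point has an N3-N4 distance of 2.25 Å at the transition state. The forecast of 2.10 Å for N3-N4 is 0.15 Å shorter than the calculated value and counts as a hit. The ring closure then brings an N3-N4 distance of 1.36 Å at the product end of the path.

The electronic side of the step needs its own terms, and the bond orders are of Wiberg's kind, in the IAO basis and the charges are IAO charges, at B3LYP-D3(BJ)/def2-SVP. The two nitrogens that join can be followed by charge along the path. The calculation assigns N3 with a charge of -0.30 e at the reactant end of the path, and then N3 with a charge of -0.26 e at the transition state. At the other end of the new bond it assigns N4 with a charge of -0.05 e at the reactant end of the path, and then N4 with a charge of -0.02 e at the transition state.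

For the bond that forms, the transition state carries an N3-N4 bond order of 0.32, and N3-N4 has made 22% of its change in bond order. Around the rest of the ring, the same structure has a C2-C6 bond order of 1.27, an N3-C2 bond order of 1.61 and an N8-N4 bond order of 2.24. As to where the saddle point lies along the path, the blind forecast that the transition state would be early holds: this is an early transition state.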